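`COC(=O)[C:3](C#N)=[N+:2]=[N-:1].CC(=O)O[CH:6]=[CH2:7]`

Two groups sit on the diazo carbon C3 of `COC(=O)[C:3](C#N)=[N+:2]=[N-:1]`: a methyl ester group and a cyano group, each attached through its carbon atom. C3 carries a double bond to N2, and N2 carries a double bond to the terminal nitrogen N1; as drawn, N2 bears a formal positive charge and N1 a formal negative charge. The partner `CC(=O)O[CH:6]=[CH2:7]` is vinyl acetate: its alkene carbon C6 bears one hydrogen and the oxygen of the acetate group, and its other alkene carbon C7 is a methylene end with two hydrogens. The whole reaction as drawn is `COC(=O)[C:3](C#N)=[N+:2]=[N-:1].CC(=O)O[CH:6]=[CH2:7]>>COC(=O)[C@@:3]1(C#N)[N:2]=[N:1][C@H:6](OC(C)=O)[CH2:7]1`. As drawn, from left to right, this step is a 1,3-dipolar cycloaddition of a diazo compound to an alkene. Two bonds form. C3-C7 joins the carbon bearing the ester and cyano groups to the methylene end of the alkene, and N1-C6 joins the terminal nitrogen to the carbon bearing the acetate oxygen. C3-N2 drops to a single bond, and C7-C6 drops to a single bond in the same step. N2-N1 is drawn as a double bond on both sides of the reaction. Nothing leaves either molecule: the product holds every atom of both reactants. That product is a five-membered ring of C3, N2, N1, C6 and C7, and N2 and N1 carry no formal charge in it. C3 now bears the methyl ester group, the cyano group, N2 and C7; C6 bears the acetate oxygen, one hydrogen, N1 and C7; C7 is a ring methylene linking C3 and C6. Both C3 and C6 are stereocentres in the drawn product. On geometries from B3LYP-D3(BJ)/def2-SVP throughout: electronic energies in the gas phase, with barriers from the separated molecules. From B3LYP/def2-SVP to B3LYP-D3(BJ)/def2-SVP this step's barrier goes from 28.2 kcal/mol to 18.7 kcal/mol: by -9.5 kcal/mol. Among the 633 steps of its class computed alike the median move is -8.4 kcal/mol; between -10.2 kcal/mol and -6.8 kcal/mol lie eight of ten: this step lies inside that span. A next step of this class computed alike: its barrier at B3LYP/def2-SVP plus the class's median, give or take 1.8 kcal/mol, is what to expect at B3LYP-D3(BJ)/def2-SVP: it held in eight of ten or more of these steps. This step's own sum, 19.8 kcal/mol, misses its barrier at B3LYP-D3(BJ)/def2-SVP by 1.1 kcal/mol: within the allowance.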